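`CC(C)Oc1cccc(-[c:4]2[n:9][s:6][c:7](=O)[o:8]2)c1`

Notes to self, starting from the drawing. C4 carries the aryl ring with its isopropoxy group and is bonded to N9 and O8. C7 carries the carbonyl oxygen and sits between S6 and O8. N9 and S6 close the other side, so the five-membered ring runs C4, N9, S6, C7, O8. The step as drawn: `CC(C)Oc1cccc(-[c:4]2[n:9][s:6][c:7](=O)[o:8]2)c1>>CC(C)Oc1cccc([C:4]#[N+:9][S-:6])c1.O=[C:7]=[O:8]`. On the right, C7 and O8 leave as carbon dioxide, while C4, N9 and S6 stay on the aryl ring as a chain. So C4-O8 and S6-C7 break.

The step drawn here, read from left to right, is a loss of carbon dioxide from a 1,3,4-oxathiazol-2-one to a nitrile sulfide.

The forecaster reasoned that S6-C7 would be the weaker and longer of the two ring bonds, and that sulfur would readily accept negative charge. The forecaster thought that C7 would be stabilized by its oxygens on the way to carbon dioxide. The forecaster judged C4-O8 to be the stronger bond, and it reasoned that cleavage there would be assisted only once C4-N9 had begun to strengthen. It expected a path through a single transition state in one stage, with S6-C7 lengthening first and C4-O8 following. The forecaster reasoned that a ring like this would need heating, and it guessed the barrier from that. It expected a central transition state because the fragments would be nearly formed only with both bonds stretched.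

Conventions for what comes next: barriers are counted from the minimum at the reactant end of the path; unless something else is named they are given in electronic energy, in the gas phase, at B3LYP-D3(BJ)/def2-SVP. Likewise, bond orders are Wiberg bond orders in the IAO basis and charges are IAO charges.

The atoms to watch along the path are those of C4-O8 and S6-C7. 1% into the stretch of the path in which the bonds change, the electronic energy at B3LYP-D3(BJ)/def2-SVP in the gas phase stands at 6.1 kcal/mol above the minimum at the reactant end of the path; C4-O8 is 1.46 Å long (bond order 0.95), S6-C7 is 1.83 Å long (0.98).

Where does the transition state lie? The transition state comes at 47% of the stretch of the path in which the bonds change. Now C4-O8 and S6-C7 once more. 47% into the stretch of the path in which the bonds change, the electronic energy at B3LYP-D3(BJ)/def2-SVP in the gas phase stands at 32.8 kcal/mol above the minimum at the reactant end of the path; C4-O8 is 2.06 Å long (bond order 0.26), S6-C7 is 2.17 Å long (0.55). The point at 47% of that stretch is not the path's end: its energy stands 25.0 kcal/mol above the minimum at the product end of the path. The calculation gives a reaction energy in electronic energy between the minima at the two ends of the path at B3LYP-D3(BJ)/def2-SVP in the gas phase that comes to 7.8 kcal/mol.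

How high is the barrier? One figure is a 40.1 kcal/mol barrier in electronic energy above the minimum at the reactant end of the path at ωB97M-V/def2-TZVP//B3LYP-D3(BJ)/def2-SVP in the gas phase. The path's own figure is a 32.8 kcal/mol barrier in electronic energy above the minimum at the reactant end of the path at B3LYP-D3(BJ)/def2-SVP in the gas phase. The blind forecast of 32.0 kcal/mol for the barrier in electronic energy above the minimum at the reactant end of the path at B3LYP-D3(BJ)/def2-SVP in the gas phase was 0.8 kcal/mol too low, which counts as a hit.

Do C4-O8 and S6-C7 change together or one after the other? The blind forecast that S6-C7 would change before C4-O8 along the path does not hold: along the path C4-O8 changes before S6-C7. C4-O8 reaches half of its change at 31% of the stretch of the path in which the bonds change, and S6-C7 reaches half of its change at 49% of that stretch. At the transition state, S6-C7 is less advanced than C4-O8.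

On the position of the saddle point, the blind forecast that the transition state would be central does not hold: judged by how far the bond changes have come at the transition state, 61% on average (under 40% early, over 60% late), the transition state is late; the per cent of the stretch says where it lies on the way, which is another measure. Regarding the shape of the path, the blind forecast that the path would run in one stage holds: the path has a single stage.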